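`C[C:7]1=[C:1](c2ccc(Br)cc2)[CH2:3][N:6]=[N:2][CH2:9]1`

As drawn, two groups sit on the reacting atoms of this step: a methyl group on C7 and a para-bromophenyl group on C1. The reaction is drawn as `C[C:7]1=[C:1](c2ccc(Br)cc2)[CH2:3][N:6]=[N:2][CH2:9]1>>C[C:7]([C:1](c1ccc(Br)cc1)=[CH2:3])=[CH2:9].[N:6]#[N:2]`. As drawn, from left to right, this step is a retro-Diels-Alder loss of dinitrogen from a 3,6-dihydropyridazine to a diene.

The reactant, `C[C:7]1=[C:1](c2ccc(Br)cc2)[CH2:3][N:6]=[N:2][CH2:9]1`, holds a ring of six members, four carbons and two nitrogens. N2 and N6 stand next to each other in this ring, joined by a double bond. The ring's other double bond joins C1 and C7, and it lies across the ring from N2-N6. C3 and C9 are methylene carbons, each bearing two hydrogens, and they link the two double bonds: C3 stands between C1 and N6, and C9 stands between C7 and N2. C1 and C7 carry no hydrogen. Each nitrogen has only its two ring neighbours. The bromine stands para to C1 on the aryl ring, and neither the aryl ring nor the methyl group holds a bond that changes in this step.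

Two bonds break, C3-N6 and C9-N2, and the ring opens. No bond forms between atoms that are unbonded in the reactant; each remaining change is one of bond order. In the open-chain diene `[CH2:9]=[C:7](C)[C:1](=[CH2:3])c1ccc(Br)cc1`, C3-C1 and C7-C9 rise to double bonds and C1-C7 drops to a single bond, which leaves C3 and C9 as methylene ends, with the aryl ring on C1 and the methyl group on C7. In `[N:6]#[N:2]`, N2-N6 rises to a triple bond.

Gas phase, electronic energies, barriers from the reactant at its lowest located minimum; the geometries come from B3LYP-D3(BJ)/def2-SVP. -1.7 kcal/mol: by so much this step's barrier moves from B3LYP-D3(BJ)/def2-SVP, 11.7 kcal/mol, to B3LYP-D3(BJ)/def2-TZVP, 10.0 kcal/mol. That move has a median of -1.7 kcal/mol in its class (326 steps computed alike) and runs from -2.0 kcal/mol to -1.2 kcal/mol in eight of ten: this step lies inside that span. For a next step of this class computed alike: add the class's median to the barrier at B3LYP-D3(BJ)/def2-SVP and allow for 0.5 kcal/mol: so near the sum came to the barrier at B3LYP-D3(BJ)/def2-TZVP in eight of ten or more of these steps. For this step too the sum came within the allowance: 10.0 kcal/mol, 0.0 kcal/mol from its barrier at B3LYP-D3(BJ)/def2-TZVP.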